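I start with what is drawn: `C/C(C(F)F)=[C:7]1/[CH2:8][C:6](=O)[O:5]1`. The molecule holds a four-membered ring. I walk around it. O5 is bonded to C6 and to C7. C6 carries a carbonyl oxygen. C8 is a plain methylene between C6 and C7. C7 has no hydrogen. It holds a double bond out of the ring, and the outer carbon of that bond bears a methyl group and a difluoromethyl group. Those two groups stand on the carbon next to C7.

Two paths leave from here. One is `C/C(C(F)F)=[C:7]1/[CH2:8][C:6](=O)[O:5]1>>CC(C(F)F)=[C:7]=[CH2:8].O=[C:6]=[O:5]`. On this loss of carbon dioxide, C8-C6 breaks and O5-C7 breaks. C8-C7 rises to a double bond and C6-O5 rises to a double bond. The products are `C=C=C(C)C(F)F` and `O=C=O`. The other is `C/C(C(F)F)=[C:7]1/[CH2:8][C:6](=O)[O:5]1>>CC(C(F)F)=[C:7]=[O:5].O=[C:6]=[CH2:8]`. On this loss of a ketene, C8-C7 breaks and C6-O5 breaks. C8-C6 rises to a double bond and O5-C7 rises to a double bond. The products are `CC(=C=O)C(F)F` and `C=C=O`. Each path breaks the two ring bonds that the other path retains.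

Before I touch any number, I take up a blind forecast. The forecaster reasoned that everything would turn on which carbon-oxygen bond had to be cut. The forecaster thought that C6-O5, the acyl bond of the ring, would be the weakest link and would stretch readily. The forecaster argued that O5-C7 would be short, partly double and resistant to cleavage. It reasoned that a vinylic carbon would be a poor site for loosening and that the difluoromethyl group would make positive charge at C7 worse. The forecaster expected that the ketene path would have the lower barrier, and it guessed the size of the gap.

What follows is electronic energy at ωB97M-V/def2-TZVP on geometries from B3LYP-D3(BJ)/def2-SVP in the gas phase wherever nothing else is named, with each barrier counted from the reactant at its lowest located minimum. On the ranking of the two paths: the blind forecast that the loss of a ketene path would have the lower barrier holds: the barrier in electronic energy above the reactant at its lowest located minimum at ωB97M-V/def2-TZVP//B3LYP-D3(BJ)/def2-SVP in the gas phase on the loss of a ketene path, 45.8 kcal/mol, is lower than that on the loss of carbon dioxide path, 53.7 kcal/mol. The blind forecast of 8.0 kcal/mol for the gap by which the loss of a ketene path would lie below the other, both barriers taken in electronic energy above the reactant at its lowest located minimum at ωB97M-V/def2-TZVP//B3LYP-D3(BJ)/def2-SVP in the gas phase, came out 0.1 kcal/mol too large, which counts as a hit.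

Now I follow each path to its saddle point. I take the loss of carbon dioxide. For its two breaking bonds I read 1.80 Å for C8-C6 and 2.15 Å for O5-C7 at the transition state of the loss of carbon dioxide path. How far have they come? The bond orders are of Wiberg's kind, in the IAO basis, at B3LYP-D3(BJ)/def2-SVP. C8-C6 has covered 43% of the way to its product bond order at the transition state of the loss of carbon dioxide path, and O5-C7 has covered 80% of the way to its product bond order.

Now the loss of a ketene, with the same questions. I read 1.63 Å for C8-C7 and 2.38 Å for C6-O5 at the transition state of the loss of a ketene path. C8-C7 has covered 25% of the way to its product bond order, and C6-O5 has covered 85% of the way to its product bond order.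

Time to set the two paths against each other. The loss of a ketene path is favoured over the loss of carbon dioxide path, of the paths computed. As for the gap, the barrier in electronic energy above the reactant at its lowest located minimum at ωB97M-V/def2-TZVP//B3LYP-D3(BJ)/def2-SVP in the gas phase of the loss of carbon dioxide path lies 7.9 kcal/mol above that of the loss of a ketene path.

What sets the two transition states apart? I take one question at a time. How do the two breaking bonds compare inside each saddle point? At the transition state of the loss of carbon dioxide path, O5-C7 is further along than C8-C6. At the transition state of the loss of a ketene path, C8-C7 is less advanced than C6-O5. Where does each saddle point sit along its path? The transition state of the loss of carbon dioxide path is late, and the transition state of the loss of a ketene path is central. Then I look at the product end of each path. The reaction energy in electronic energy between the separate, relaxed molecules of the two sides at ωB97M-V/def2-TZVP//B3LYP-D3(BJ)/def2-SVP in the gas phase on the loss of a ketene path, 30.0 kcal/mol, is higher than that on the loss of carbon dioxide path, 1.0 kcal/mol. One more pair of barriers remains for me to read: the barrier in electronic energy above the reactant at its lowest located minimum at B3LYP-D3(BJ)/def2-SVP in the gas phase on the loss of carbon dioxide path, 49.6 kcal/mol, is higher than that on the loss of a ketene path, 44.9 kcal/mol.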